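What did the forecaster have in hand? Only the drawn structures, `[H]/N=N\C(C)CC(C)O` going to `CC(=O)CC(C)NN`, the list of bonds that change, and the name of the method. What was hidden? Every energy, every length, every bond order. The labelled reaction is `[H]/[N:7]=[N:5]\C(C)C[CH:6](C)[OH:2]>>CC(C[C:6](C)=[O:2])[NH:5][NH2:7]`.

What can anyone read off these drawings? H6 sits on the carbinol carbon C6 and ends on N5. H2 sits on the hydroxyl oxygen O2 and ends on the terminal nitrogen N7. Thus N5-H6 forms and N7-H2 forms, while C6-H6 breaks and O2-H2 breaks. C6-O2 rises to a double bond, and N5-N7 drops to a single bond. The reacting atoms N5, N7, H2, O2, C6 and H6 close a ring of six atoms at the transition state.

From this the forecaster reasoned toward a barrier. It reasoned that a cyclic double hydrogen transfer between tethered partners should cost a good deal of activation but should not be prohibitive, because the bond from carbon to H6 would have to be largely broken while the bond from nitrogen to H6 would only be forming. The forecaster thought that the methyl group on C6 would help the developing carbonyl, and that the tether would spare some of the cost of bringing the partners into place. For the geometry, the forecaster pictured the transfer of H6 as the more symmetric motion, so H6 was expected roughly midway between its two partners. The hydroxyl hydrogen was expected to stay closer to oxygen, with its old bond only somewhat stretched. The forecaster argued that a favourable driving force and a demanding cleavage at carbon should balance, so the saddle point should lie in the middle of the path.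

Where, then, is H6 at the saddle point? It starts with C6-H6 measuring 1.11 Å at the reactant end of the path, and the optimised saddle point has C6-H6 measuring 1.44 Å at the transition state and N5-H6 measuring 1.20 Å. On that new bond to nitrogen, the forecast of 1.40 Å for N5-H6 was 0.20 Å too long.

And where is H2? The reactant shows O2-H2 measuring 0.97 Å at the reactant end of the path, and the saddle point has O2-H2 measuring 1.10 Å at the transition state. The forecast of 1.12 Å for O2-H2 was 0.02 Å too long, which counts as a hit. Its destination is still distant: N7-H2 at the transition state, 1.46 Å, is longer than N5-H6, 1.20 Å.

Lengths alone do not say how far a bond has come, and a second measure has to be defined: the bond orders are of Wiberg's kind, in the IAO basis and the charges are IAO charges, at B3LYP-D3(BJ)/def2-SVP. By that measure N5-H6 stands at 62% of its change in bond order at the transition state, and C6-H6 stands at 63% of its change in bond order. For the other hydrogen, N7-H2 stands at 34% of its change in bond order, and O2-H2 stands at 33% of its change in bond order. Between the two transfers, at the transition state, N5-H6 is further along than N7-H2, and C6-H6 is further along than O2-H2 at the transition state. Does the path pause anywhere? In the calculation the path runs in one stage. What do the four bonds say about the place of the saddle point? Here on average the four forming and breaking bonds stand at 48% of their change in bond order at the transition state. As to that place, the blind forecast that the transition state would be central holds: this is a central transition state.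

Do the charges move along with the hydrogens? H6 carries a charge of 0.10 e on H6 at the reactant end of the path and a charge of 0.18 e on H6 at the transition state. N7 carries a charge of -0.24 e on N7 at the reactant end of the path and a charge of -0.40 e on N7 at the transition state.

Only now does an energy make sense, and its convention must be fixed: the level is ωB97M-V/def2-TZVP//B3LYP-D3(BJ)/def2-SVP in the gas phase and the energies are given in electronic energy, unless something else is named; a barrier is counted from the minimum at the reactant end of the path. What does the step yield overall? The calculation finds a reaction energy in electronic energy between the minima at the two ends of the path at ωB97M-V/def2-TZVP//B3LYP-D3(BJ)/def2-SVP in the gas phase that comes to -14.9 kcal/mol. How high is the climb, and does the answer depend on the functional? The geometry level itself gives a barrier of 43.8 kcal/mol in electronic energy above the minimum at the reactant end of the path at B3LYP-D3(BJ)/def2-SVP in the gas phase. A second functional returns a barrier of 52.9 kcal/mol in electronic energy above the minimum at the reactant end of the path at M06-2X/def2-TZVP//B3LYP-D3(BJ)/def2-SVP in the gas phase. The reference level has a barrier of 52.7 kcal/mol in electronic energy above the minimum at the reactant end of the path at ωB97M-V/def2-TZVP//B3LYP-D3(BJ)/def2-SVP in the gas phase. Regarding this height, the blind forecast of 30.0 kcal/mol for the barrier in electronic energy above the minimum at the reactant end of the path at ωB97M-V/def2-TZVP//B3LYP-D3(BJ)/def2-SVP in the gas phase was 22.7 kcal/mol too low.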